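Take the structures as drawn: `OC[C@H](N[C@H](C[CH:7]=[CH2:3])c1ccccn1)c1ccccc1.Fc1ccc([C:6]#[N+:4][O-:8])cc1>>OC[C@H](N[C@H](C[C@@H:7]1[CH2:3][C:6](c2ccc(F)cc2)=[N:4][O:8]1)c1ccccn1)c1ccccc1`. In the substrate, C3 is a terminal methylene carbon doubly bonded to C7. C7 bears one hydrogen and a methylene group, and that methylene links to a carbon bearing a pyridine ring and an amine nitrogen. The nitrogen carries a further carbon with a phenyl ring and a hydroxymethyl group. In the fluorophenyl nitrile oxide, C6 bears the fluorophenyl ring and is triply bonded to N4. N4 bears O8, with a positive formal charge on N4 and a negative one on O8.

Which bonds must change? C3-C6 forms, and C7-O8 forms. C3-C7 becomes single, and C6-N4 goes from triple to double. The product carries a five-membered ring with nitrogen and oxygen as neighbours. In kind, the step is a cycloaddition of a nitrile oxide to a terminal alkene.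

What would one expect from these structures? The forecaster was shown the structures, the bonds that change, the method and what was asked, but no number. The forecaster reasoned that the alkyl chain gave the alkene no strong polarisation. It expected a cost for bending the nitrile oxide and for pyramidalising the alkene. The forecaster thought that the hydroxyl group, the amine hydrogen and the rings could bind the nitrile oxide before reaction. Some of this binding should be lost when the oxygen turned toward C7. That loss should make the barrier higher than the intrinsic value. The forecaster expected the carbon-carbon contact to be the tighter one because the terminal carbon was unhindered and the nitrile oxide carbon had the larger frontier orbital coefficient. The carbon-oxygen contact should be the wider one, since C7 was more substituted and the oxygen was expected to close later. A neural network potential named OrbMol v2 yielded energies and structures. The potential was built to copy ωB97M-V with def2-TZVPD. A small network taught on similar steps at the potential's target DFT level corrected both geometries and energies.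

How far apart are the reacting atoms at the saddle point? The optimised structure shows C3-C6 at 2.17 Å and C7-O8 at 2.35 Å at the saddle. The guess of 2.23 Å for C3-C6 ended up 0.06 Å too long. For the carbon-oxygen contact, the forecast of 2.42 Å for C7-O8 turned out 0.07 Å too long. The finished ring has C3-C6 measuring 1.50 Å at the end of the path and C7-O8 measuring 1.45 Å at the path's end.

How much bonding do those contacts carry? Wiberg bond orders and charges stem from GFN2-xTB. The two contacts carry a C3-C6 bond order of 0.26 at the transition state and a C7-O8 bond order of 0.17. Inside the partners, the same structure has a C3-C7 bond order of 1.69, a C6-N4 bond order of 2.05 and an N4-O8 bond order of 1.38.

Which partner gives electrons? The substrate has given up electron density at the saddle point, and the fluorophenyl nitrile oxide has taken up electron density at the saddle point.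

How large is the barrier? For the energies, gas-phase electronic energy is meant, measured from the complex of the two partners. The computation yields an 18.4 kcal/mol barrier. The blind guess of 16.0 kcal/mol for the barrier ended up 2.4 kcal/mol too low. A single arrangement and conformer of the partners was followed, and a lower one is not ruled out.

Where does the step finish? The ring closes with a reaction energy of -44.3 kcal/mol between the two end minima.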